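`N[C:4](=O)/[C:9]([O-])=[N:5]\[NH+:6]=[O:2]`

What has to change for this step to happen? C4-O2 forms and C4-C9 breaks, and both belong to one step: `N[C:4](=O)/[C:9]([O-])=[N:5]\[NH+:6]=[O:2]>>N[C:4](=O)[O:2][NH:6][N:5]=[C:9]=O`. In the reactant `N[C:4](=O)/[C:9]([O-])=[N:5]\[NH+:6]=[O:2]` the carbamoyl carbon C4 is bonded to C9, which carries the negatively charged oxygen and is doubly bonded to N5. N5 is joined to N6, the positively charged nitrogen that bears a hydrogen and holds O2 by a double bond. In the product `N[C:4](=O)[O:2][NH:6][N:5]=[C:9]=O` the carbamoyl group has left C9 and sits on O2. As drawn, N6-O2 drops to a single bond. C9 ends with two double bonds, one to N5 and one to its own oxygen, and the formal charges are gone.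

What does the saddle point look like? The reacting atoms C4, C9, N5, N6 and O2 form a ring of five atoms there. The saddle point and the minima on both sides of it were optimised at B3LYP-D3(BJ)/def2-SVP in the gas phase; each of the other levels is a single point on those structures.

A sceptic has to ask what an energy means before accepting one. The convention is this: unless something else is named, an energy here is an electronic energy at B3LYP-D3(BJ)/def2-SVP in the gas phase, and a barrier is counted from the minimum at the reactant end of the path.

How firmly does the height of this barrier depend on the level at which it is evaluated? Which way does each change of level act, and by what amount? Take the levels one after another, beginning with the one that keeps the basis set of the optimisation. For this saddle point, going from B3LYP-D3(BJ)/def2-SVP to B3LYP/def2-SVP//B3LYP-D3(BJ)/def2-SVP, in electronic energy in the gas phase, moves the barrier, counted from the minimum at the reactant end of the path, by 0.8 kcal/mol, which counts as about the same. Next comes a level with another basis set as well: going from B3LYP-D3(BJ)/def2-SVP to M06-2X/def2-TZVP//B3LYP-D3(BJ)/def2-SVP, in electronic energy in the gas phase, raises the barrier, counted from the minimum at the reactant end of the path, by 3.5 kcal/mol. For the remaining level, going from B3LYP-D3(BJ)/def2-SVP to ωB97M-V/def2-TZVP//B3LYP-D3(BJ)/def2-SVP, in electronic energy in the gas phase, raises the barrier, counted from the minimum at the reactant end of the path, by 3.3 kcal/mol.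

What, then, are the barriers themselves? In the same order of levels, keeping the structures of the saddle point and of the minima on both sides as B3LYP-D3(BJ)/def2-SVP gave them, the barrier in electronic energy above the minimum at the reactant end of the path in the gas phase is 41.0 kcal/mol at B3LYP-D3(BJ)/def2-SVP, 41.8 kcal/mol at B3LYP/def2-SVP, 44.6 kcal/mol at M06-2X/def2-TZVP and 44.3 kcal/mol at ωB97M-V/def2-TZVP.

One question is still open: where does the product end of the path lie relative to the reactant end? At the geometry's own level the step has a reaction energy of -8.2 kcal/mol in electronic energy between the minima at the two ends of the path at B3LYP-D3(BJ)/def2-SVP in the gas phase. The single points then bring a reaction energy of -9.5 kcal/mol in electronic energy between the minima at the two ends of the path at B3LYP/def2-SVP//B3LYP-D3(BJ)/def2-SVP in the gas phase. After that stands a reaction energy of -13.6 kcal/mol in electronic energy between the minima at the two ends of the path at M06-2X/def2-TZVP//B3LYP-D3(BJ)/def2-SVP in the gas phase. The list closes with a reaction energy of -11.2 kcal/mol in electronic energy between the minima at the two ends of the path at ωB97M-V/def2-TZVP//B3LYP-D3(BJ)/def2-SVP in the gas phase.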